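Bonds to account for in `Fc1cccc([C:2]#[CH:5])c1.C[B:9](C)[Cl:3]>>C[B:9](C)/[C:2](c1cccc(F)c1)=[CH:5]\[Cl:3]`: C2-B9 forms, C5-Cl3 forms, B9-Cl3 breaks. The step drawn here, read from left to right, is a haloboration of an alkyne, boron and the halogen adding to one side over four centres. Partner A is `[CH:5]#[C:2]c1cccc(F)c1`, which bears C2 and C5, and partner B is `C[B:9](C)[Cl:3]`, which bears Cl3 and B9.

Reading the drawing before touching any numbers. C2 is the internal alkyne carbon and carries the benzene ring, with the fluorine meta to the alkyne. C5 is the terminal carbon and keeps its hydrogen throughout. B9 carries two methyl groups and Cl3, and both methyl groups stay on it. C2-C5 is drawn triple on the left and double on the right. Cl3 has to leave B9 and end up on C5, the alkyne carbon that boron does not take.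

Open questions, then. Which partner supplies electrons to which? Does the path stop at an intermediate with the chlorine parked somewhere between B9 and C5? How long are the three bonds at the saddle point, and which of the two new ones has come further? How high is the barrier, and where does the step end?

Electrons: the frontier orbitals can pair up across the two partners in two ways. The gap from the HOMO of partner A to the LUMO of partner B at B3LYP-D3(BJ)/def2-SVP, 6.0 eV, is smaller than the gap from the HOMO of partner B to the LUMO of partner A at B3LYP-D3(BJ)/def2-SVP, 6.5 eV. Note for the charges and bond orders from here on: bond orders are Wiberg bond orders in the IAO basis and charges are IAO charges, at B3LYP-D3(BJ)/def2-SVP. Following the charge, partner A has given up 0.21 e of charge at the transition state, and partner B has taken up 0.21 e of charge at the transition state.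

Now the intermediate question. In the calculation, the path runs in one stage, and along the path B9-Cl3 and C5-Cl3 change together.

The optimised saddle point has 1.75 Å for C2-B9 and 2.36 Å for C5-Cl3 and 2.02 Å for B9-Cl3 at the transition state. For scale, the path opens with B9-Cl3 at 1.79 Å at the reactant end of the path and closes with C2-B9 at 1.59 Å at the product end of the path and C5-Cl3 at 1.75 Å.

How far has each bond come? C2-B9 has made 59% of its change in bond order at the transition state; C5-Cl3 has made 29% of its change in bond order; B9-Cl3 has made 41% of its change in bond order. On the two new bonds, C2-B9 is further along than C5-Cl3 at the transition state, and the bond order of C2-B9 at the transition state, 0.56, is larger than that of C5-Cl3, 0.30. Across the whole set, the three forming and breaking bonds have made 43% of their change in bond order on average at the transition state, and the step has a synchronicity of 0.81 at the transition state.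

Where does that put the structure between the two ends? The saddle point is central.

What moves in the mode that crosses the saddle? The structure has a single imaginary frequency of 325i cm-1, and C5-Cl3 makes up 49% of the stretching of the three forming and breaking bonds in the imaginary mode.

Last, the energies. Energies are given in electronic energy at B3LYP-D3(BJ)/def2-TZVP//B3LYP-D3(BJ)/def2-SVP in the gas phase and a barrier is counted from the complex of the two partners, unless something else is named. The climb comes out as a barrier of 26.9 kcal/mol at B3LYP-D3(BJ)/def2-TZVP//B3LYP-D3(BJ)/def2-SVP in the gas phase, in electronic energy, above the complex of the two partners. The step closes with a -4.9 kcal/mol reaction energy at B3LYP-D3(BJ)/def2-TZVP//B3LYP-D3(BJ)/def2-SVP in the gas phase, in electronic energy, between the minima at the two ends of the path.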